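`c1ccc([C:6]#[N+:4][CH2-:8])cc1.Fc1ccccc1[C:1]#[CH:7]>>Fc1ccccc1[C:1]1=[CH:7][C:6](c2ccccc2)=[N:4][CH2:8]1`

`[CH:6]#[N+:4][CH2-:8].Fc1ccccc1[C:1]#[CH:7]>>Fc1ccccc1[C:1]1=[CH:7][CH:6]=[N:4][CH2:8]1`

One class holds both reactions shown: taken from left to right as drawn, either one is a 1,3-dipolar cycloaddition of a nitrile ylide to an alkyne.

The single change between the two reactions is the group on C6: the phenyl member carries a phenyl group there, the hydrogen member a hydrogen atom. On the left-hand side of each reaction stand two separate molecules. One is the nitrile ylide, a chain of C6, N4 and C8 in which a triple bond joins C6 to N4, N4 bears a formal positive charge and the methylene carbon C8 a formal negative charge. The other is the alkyne, with a hydrogen atom on C7 and an ortho-fluorophenyl group on C1. On the right-hand side stands one molecule with no formal charges. It contains a five-membered ring. Around that ring the atoms run C1, C7, C6, N4, C8 and back to C1. In both members, the right-hand side has two new bonds: C6-C7 forms, and C8-C1 forms. No pair of atoms bonded on the left-hand side is parted on the right-hand side. What is gone is one of the three bonds in each triple link: C7-C1 is a double bond in the ring, and so is the link between C6 and N4. The varied group sits directly on C6, an atom whose bonds change, on the left-hand side and on the right-hand side alike.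

Two reaction energies within 1.0 kcal/mol of each other are too close to call; otherwise the more negative one is named as the lower; structures are not part of the comparison: reactants and products are those optimised at B3LYP-D3(BJ)/def2-SVP for both levels; the reaction energies compared are electronic ones, for the gas phase; either member's reaction energy is a difference between the separate, relaxed molecules of the two sides: right-hand side less left-hand side. At M06-2X/def2-TZVP the reaction energy of the phenyl member is -93.5 kcal/mol and that of the hydrogen member -92.7 kcal/mol, 0.8 kcal/mol from each other: no lower member is named. The phenyl member has a reaction energy of -98.0 kcal/mol at ωB97M-V/def2-TZVP, the hydrogen member one of -96.7 kcal/mol: a difference of 1.3 kcal/mol, and the phenyl member lies lower. On paper, the hydrogen member's reaction forwards and the phenyl member's backwards add up to an exchange, whose energy is the hydrogen member's reaction energy less the phenyl member's. From M06-2X/def2-TZVP to ωB97M-V/def2-TZVP, -4.5 kcal/mol is the shift of the phenyl member's reaction energy and -4.0 kcal/mol that of the hydrogen member's; the difference was +0.8 kcal/mol and becomes +1.3 kcal/mol: a change of 0.5 kcal/mol. For 330 counted pairs from 305 reactions of the class, by size, reaction energies shift by 4.7 kcal/mol in the median and differences change by 0.2 kcal/mol; eight in ten differences change by no more than 0.5 kcal/mol; for the 187 pairs that can be ranked at M06-2X/def2-TZVP, the ranking at ωB97M-V/def2-TZVP is the same in 174, reversed in none and too close to call in 13; this pair was itself counted for the class. In the case of one more pair from this class, carry the difference at M06-2X/def2-TZVP over unchanged; eight times out of ten the difference at ωB97M-V/def2-TZVP lies within 0.5 kcal/mol of that; the lower member stays the lower in 174 of 187 pairs that can be ranked; a difference changes by 0.2 kcal/mol in the median, a reaction energy on its own shifts by 4.7 kcal/mol: at least twice as much; the 0.5 kcal/mol reflects how the differences scatter, not how accurate either level is. The rule, applied to this pair, misses by 0.5 kcal/mol, within the 0.5 kcal/mol allowed; at M06-2X/def2-TZVP no lower member can be named, while at ωB97M-V/def2-TZVP the phenyl member lies lower.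

How often such an estimate holds was counted on some computed cases of the class; for further cases it may hold less often.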